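What the forecaster could see was the drawing of the step, `CC[C:3](CC(F)F)([CH2:6]C)[S@:9](C)=[O:5]>>CC/[C:3](CC(F)F)=[CH:6]\C.C[S:9][OH:5]`, along with the bonds that change, the level and the medium. What it could not see was any number from the calculation.

The step drawn here, read from left to right, is a sulfoxide syn elimination

What does the drawing itself say? On the left, C3 bears two ethyl groups, a difluoroethyl arm and the sulfur S9, which also holds a methyl group and O5. C6 is the methylene carbon of one of those ethyl groups, and H6 is one of its hydrogens. Going to the right, H6-O5 forms, H6-C6 and C3-S9 break, C6-C3 rises to a double bond, and S9-O5 drops to a single bond. Two molecules leave the step: the alkene, and a small sulfur compound in which S9 keeps its methyl group and O5 now holds the former H6.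

How high should the climb be? The forecaster pictured O5 reaching around to H6 in one cyclic motion. It reasoned that the full substitution at C3 would weaken the bond to sulfur. The new double bond should be well stabilised by its three substituents. The alkyl arms on C3 should support the positive character developing there, though the difluoroethyl arm should withdraw mildly. The forecaster concluded that these features should keep the barrier down.

What should the transition state look like? The forecaster expected H6 to stand between C6 and O5, with H6-C6 stretched and H6-O5 still longer than a finished hydroxyl bond. It reasoned that the strong new double bond would pay for the lost carbon-sulfur bond. The forecaster concluded that the step should be close to thermoneutral and the transition state central, neither early nor late.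

How high is the barrier, then? For all that comes, the level is ωB97M-V/def2-TZVP//B3LYP-D3(BJ)/def2-SVP in the gas phase, the energies are given in electronic energy and a barrier is counted from the minimum at the reactant end of the path, unless something else is named. One set of structures, the saddle point and the minima on both sides as optimised at B3LYP-D3(BJ)/def2-SVP, gives a barrier in electronic energy above the minimum at the reactant end of the path in the gas phase of 19.1 kcal/mol at B3LYP-D3(BJ)/def2-SVP, 21.7 kcal/mol at PBE0-D3(BJ)/def2-SVP, 27.6 kcal/mol at PBE0-D3(BJ)/def2-TZVP, 26.8 kcal/mol at ωB97X-D/6-311+G(d,p) and 31.8 kcal/mol at ωB97M-V/def2-TZVP. The blind forecast of 26.0 kcal/mol for the barrier in electronic energy above the minimum at the reactant end of the path at ωB97M-V/def2-TZVP//B3LYP-D3(BJ)/def2-SVP in the gas phase proved 5.8 kcal/mol too low. The step as a whole comes with a 6.4 kcal/mol reaction energy between the minima at the two ends of the path, in electronic energy at ωB97M-V/def2-TZVP//B3LYP-D3(BJ)/def2-SVP in the gas phase. At this level and between these minima, the step is more uphill than the forecaster's guess of close to thermoneutral.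

Where does the hydrogen stand at the top of the climb? The bond that H6 leaves starts with H6-C6 at 1.10 Å at the reactant end of the path, and the saddle point has H6-C6 at 1.29 Å at the transition state. The forecast of 1.35 Å for H6-C6 proved 0.06 Å too long, which counts as a hit. On the oxygen side, the finished bond is H6-O5 at 0.98 Å at the product end of the path, and the saddle point has H6-O5 at 1.32 Å at the transition state. The forecast of 1.30 Å for H6-O5 proved 0.02 Å too short, which counts as a hit.

What of the bond to sulfur? The carbon-sulfur bond has C3-S9 at 1.92 Å at the reactant end of the path and C3-S9 at 2.54 Å at the transition state.

Which atoms carry the motion across the saddle point? The structure there has a single imaginary frequency of 864i cm-1. Of the stretching of the three forming and breaking bonds in the imaginary mode, H6-O5 makes up 55%, and of the stretching of the three forming and breaking bonds in the imaginary mode, H6-C6 makes up 44%.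

Where does the charge go on the sulfur and oxygen pair? The charges are IAO charges and the bond orders are of Wiberg's kind, in the IAO basis, at B3LYP-D3(BJ)/def2-SVP. On sulfur the path shows S9 with a charge of 0.98 e at the reactant end of the path and then S9 with a charge of 0.57 e at the transition state. Oxygen pairs O5 with a charge of -0.87 e at the reactant end of the path with O5 with a charge of -0.70 e at the transition state.

How far has each bond come at the saddle point? The structure carries H6-O5 with a bond order of 0.37, H6-C6 with a bond order of 0.51 and C3-S9 with a bond order of 0.34, and the new double bond stands at C6-C3 with a bond order of 1.31. Along the path the bonds change in one stage, and along the path H6-C6 and H6-O5 change together. H6-O5 has made 45% of its change in bond order at the transition state, and H6-C6 has made 47% of its change in bond order. C3-S9 has made 57% of its change in bond order. The three forming and breaking bonds have made 50% of their change in bond order on average. The blind forecast that the transition state would be central holds: the saddle point is central.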